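Notes to self, reading the groups around the reacting atoms straight off the drawing: `CCOC(=O)C/[C:3]([CH2:8]C(=O)OCC)=[O+:7]/[O-:2]>>CCOC(=O)C/[C:3](=[CH:8]\C(=O)OCC)[O:7][OH:2]`. The step drawn here, read from left to right, is a 1,4-shift of a hydrogen from the syn alkyl group of a carbonyl oxide to its end oxygen. On the left stands the carbonyl oxide. Its carbon, C3, is doubly bonded to O7, and O7 is bonded to O2; the drawing puts a formal plus on O7 and a formal minus on O2. C3 also carries two carbon arms, drawn alike: each is a methylene group attached to an ethyl ester group. C8 is the methylene carbon of one arm, and H8 is one of its two hydrogens. The ester carbonyl carbon of that arm is attached directly to C8, which places the reacting hydrogen on a carbon lying between C3 and an ester group. On the right stands a vinyl hydroperoxide with no formal charges. C3 is doubly bonded to C8 and also carries O7 and the unlabelled methylene arm with its ethyl ester. C8 bears one hydrogen and the ester group. O7 links C3 to O2, and O2 ends the chain with the former H8. The new bond is H8-O2: it forms at the end oxygen, the atom with the formal minus on the left. H8-C8 breaks, with H8 passing from C8 to O2. C8-C3 rises to a double bond. C3-O7 drops to a single bond. The comparison is of electronic energies in the gas phase; a reaction energy is the difference between the reactant and the product, each at its lowest located minimum; one set of geometries, optimised at B3LYP-D3(BJ)/def2-SVP, serves both levels. From M06-2X/def2-TZVP to ωB97M-V/def2-TZVP this step's reaction energy goes from -24.8 kcal/mol to -23.2 kcal/mol: a shift of +1.6 kcal/mol. In this class, with 62 steps counted, the shift has a median of +1.7 kcal/mol, eight of ten from +1.3 kcal/mol to +2.2 kcal/mol; among those counted, this step lies inside that span. For a further step in this class, add 1.7 kcal/mol to its reaction energy at M06-2X/def2-TZVP to estimate the one at ωB97M-V/def2-TZVP, usually to within 0.5 kcal/mol (how far that span reaches from its median); such a margin covers the move from one level to the other and says nothing of the error left at the second. This step by the rule: -24.8 kcal/mol plus 1.7 kcal/mol comes to -23.1 kcal/mol; the calculation at ωB97M-V/def2-TZVP has -23.2 kcal/mol; the difference, 0.1 kcal/mol, is inside the margin.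

How often such an estimate holds was counted on some computed cases of the class; for further cases it may hold less often.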